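Every bond we draw on the left of the arrow stands again on the right, and the two ends of the arrow carry the same picture. The step, each time, is a rotation around the bond between two aromatic rings, through the plane. We have three molecules on the board, and in each we mark one single bond between two rings and follow the turning about that axis. The origin of both geometries and energies is a neural network potential named OrbMol v2.

We begin with `O=C(Nc1ccc2ccccc2n1)c1n[n:6][n:4](-[c:1]2[c:2](Br)ccc[cH:3]2)[c:7]1[CH3:5]`, case A. Its triazole ring holds a benzene ring through N4-C1, and an amide on the far carbon of the triazole leads out to a quinoline. Around N4-C1 of case A, C2 bears a bromine, C3 bears a hydrogen, C7 bears a methyl group and N6 is bare. We pair these neighbours across the axis, as the turning ring sweeps them past one another. In the flat form of case A C7 lines up with C3, and N6 with C2. The twist about N4-C1 of case A is about 80° in the starting form, 0° at the top of the barrier and about 80° in the final form. Where C7 of case A passes C3, H5···H3 closes to 2.02 Å at the top of the barrier.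

Next comes `COC(=O)c1nc(C(=O)OC)[c:14](C)[c:16](-[c:11]2[c:12](Br)ccc[cH:13]2)[c:9]1[NH2:10]`, case B. A pyridine ring bearing two methyl ester groups holds a benzene ring through C16-C11. Of the four atoms beside the axis of case B, C12 bears a bromine, C13 bears a hydrogen, C9 bears an amino group and C14 bears a methyl group. We pair the neighbours in the same way, one couple on each side of the axis. At the top of the barrier C9 of case B faces C13 and C14 faces C12. In the starting form the angle between the two ring planes of case B is about 85°, at the top of the barrier 14°, in the final form about 85°. Where C9 of case B passes C13, H10···H13 closes to 2.09 Å at the top of the barrier.

Last we draw `CC[C@H](C1CC1)n1c(=O)c(C)[n:21][c:22]2c1nc[n:24][c:19]2-[c:20]1[cH:18]c(Cl)c(OC(F)F)c[c:23]1C`, case C. A pyrimidine ring fused to a pyrazinone ring holds a benzene ring through C19-C20. That benzene ring also carries a chlorine and a difluoromethoxy group, and the pyrazinone nitrogen carries a stereocentre with ethyl and cyclopropyl groups. Of the four atoms beside the axis of case C, N24 is bare, C22 belongs to a fused ring, C18 bears a hydrogen and C23 bears a methyl group. At the top of the barrier C22 of case C faces C18 and N24 faces C23. At the top of the barrier the angle between the two ring planes of case C comes to 0°; it is about 50° in the starting form and about 50° in the final form. Where C22 of case C passes C18, the nearest approach is N21···H18 at 2.04 Å. The potential aims to copy ωB97M-V with def2-TZVPD.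

We now have three axes, four neighbours at each, and one turning motion on the board. We set the drawings side by side and ask one thing. How do the barriers rank? The zero is the starting minimum, with gas-phase electronic energy. In drawing order we write a climb of 12.9 kcal/mol to the saddle point for case A, then a 42.5 kcal/mol barrier for case B. We finish the column with a saddle point 6.0 kcal/mol above the start for case C. A single starting conformer stands behind each barrier.

At the far end of each arrow we read the balance of start and end. End minus start of case A is 0.1 kcal/mol, too little to call one the lower, and the end of case B lies at 0.1 kcal/mol against the start, which counts as level. The end minus the start of case C is 0.1 kcal/mol, too little to call one the lower. A single transition state was found per molecule, and more may exist. Now we line the three up on a single column. From the lowest barrier to the highest the order is case C, case A, case B. The amide of case A, the ester groups of case B and the cyclopropyl side chain of case C stay on the board with us. The molecules differ in more than the groups beside the axis.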